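Bonds to make and break, with labels as drawn: `Cl[C:2]1=[CH:5]C[CH:4]=[CH:1]1.C1CC[C:6](=[S:8])CC1>>Cl[C:2]1=[CH:1][C@H:4]2C[C@@H:5]1[C:6]1(CCCCC1)[S:8]2`. The step drawn here, read from left to right, is a hetero-Diels-Alder reaction of a diene with a thiocarbonyl compound. Two bonds form, C5-C6 and C4-S8, and no bond breaks outright. The left side has two molecules. One is a five-membered carbocycle with two ring double bonds and one chlorine. The other is cyclohexanethione, a six-membered carbocycle with sulfur doubly bonded to one ring carbon. In labels, the diene runs C5, C2, C1, C4: C2-C5 and C1-C4 are its double bonds, and C2-C1 is the single bond between them. The right side has one molecule, a bridged bicycle. C2-C5 drops to a single bond, and C1-C4 drops to a single bond. C2-C1 rises to a double bond. C6-S8 drops to a single bond. The diene ends C5 and C4 each carry one hydrogen, and the ring methylene joins them. The chlorine sits on C2, an inner diene carbon bonded to C5. C5-C6 forms at the diene end next to that carbon, and C4-S8 forms at the other end. C6 carries the two arms of the cyclohexane ring and becomes a spiro centre. S8 carries no further group. C4 and C5 become stereocentres, with the configuration given in the drawing. The two reaction energies told here are taken between the separate, relaxed molecules of the two sides, as the product side's energy less the reactant side's; throughout this class two molecules become one; everything here is at B3LYP-D3(BJ)/def2-SVP in the gas phase, the geometries and harmonic frequencies too; free energies are for ideal gases at 298.15 K, each species at 1 atm; the entropy term of a correction is minus that temperature times the change of entropy, so a loss of entropy gives it a plus sign. A correction of +18.9 kcal/mol leads from this step's reaction energy of -28.8 kcal/mol in electronic energy to -9.9 kcal/mol in free energy. The entropy term alone comes to +15.8 kcal/mol: the product is one molecule where two moved and turned freely, and that motion is now vibration; the remaining +3.1 kcal/mol of the correction comes from zero-point energy and thermal enthalpy. Whatever the class, over 30,148 computed steps in which two molecules become one, the largest with 28 non-hydrogen atoms, the median of the corrections is +18.1 kcal/mol and four in five fall between +16.0 kcal/mol and +19.8 kcal/mol; a step of an unknown class can go by the rule by the count of molecules: add 18.1 kcal/mol to its electronic reaction energy, with a margin of 2.1 kcal/mol. The margin is too narrow for some kinds of joining, though, whose correction is only about 15 kcal/mol. In this one class 160 steps are counted: median correction +17.9 kcal/mol, four fifths of them between +16.9 kcal/mol and +18.9 kcal/mol; this step lies at the upper end of that range. The class's rule gives a further step's reaction energy in free energy as its electronic reaction energy plus 17.9 kcal/mol, and its margin is 1.0 kcal/mol, and at least four in five of the counted corrections lie that near the median; it is the correction's spread that the margin measures: how accurate the reaction energy is at this level is another matter. The rule by the count of molecules, worked on this step, gives -10.7 kcal/mol where the calculation has -9.9 kcal/mol: 0.8 kcal/mol apart, inside that rule's margin of 2.1 kcal/mol. By the class's median, -28.8 kcal/mol plus 17.9 kcal/mol, the estimate for this step is -10.9 kcal/mol: a gap of 1.0 kcal/mol to the computed -9.9 kcal/mol, inside the class's margin of 1.0 kcal/mol; on this step the rule by the count of molecules is the closer of the two.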